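What sits on the reacting atoms? In the reactant `C/[N:7]=[C:6](C)\[N:4]=[C:5](\N)[CH3:3]`, the methyl carbon C3 is bonded to C5, which also bears an amino group and is doubly bonded to N4. N4 is singly bonded to C6, which carries a methyl group and a double bond to N7. N7 bears a methyl group of its own.

Which bonds have to change? C3-C5 breaks and C3-N7 forms, so the methyl group is found on N7 in the product `C[N:7](/[C:6](C)=[N:4]\[C-:5]=[NH2+])[CH3:3]`. There N7 holds two methyl groups, C5 is drawn with a negative charge, and the nitrogen next to it is drawn with a positive one. The atoms C3, C5, N4, C6 and N7 make a ring of five at the saddle point.

What would one expect from the structures alone? The forecaster reasoned that a product with separated charges should lie above the neutral reactant. The forecaster argued that a methyl group has nothing to bridge the two termini, so both partial bonds should be long. It reasoned that the barrier should be that of a demanding methyl shift. The forecaster expected the breaking bond to be the one further along in bond order, because a stretched single bond should have given up much of its order while the nitrogen contact should have gained only some.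

The RGD1 data set gives the saddle point and the energies: electronic energies at B3LYP-D3/TZVP in the gas phase, each side as the set optimised it. Ours, on the set's geometries, are the bond orders (Wiberg, IAO basis) and the IAO charges, at B3LYP-D3(BJ)/def2-SVP. The set assigned the saddle point to this reaction with a trained classifier, and it reports no path followed from it at a DFT level.

How long are the two partial bonds? The calculation gives lengths of 2.14 Å for C3-N7 and 2.41 Å for C3-C5 at the transition state. On the forming bond: the forecast of 2.10 Å for C3-N7 came out 0.04 Å too short, which counts as a hit. On the breaking bond: the forecast of 2.25 Å for C3-C5 came out 0.16 Å too short.

How far has each come? On their shares: C3-N7 has made 46% of its change in bond order, and C3-C5 has made 61% of its change in bond order. On the comparison of the two: the blind forecast that C3-C5 would be further along than C3-N7 at the transition state has the numbers leaning its way: they put C3-C5 ahead, though not by enough on every measure for a firm call. On the place of the saddle point between the two sides: the transition state is central.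

What of the chain between the termini? The calculation gives C6-N7 with a bond order of 1.38 at the transition state and C6-N4 with a bond order of 1.39.

How high is the climb? The calculation gives a barrier above the reactant that comes to 95.6 kcal/mol. On this height: the blind forecast of 62.0 kcal/mol for the barrier came out 33.6 kcal/mol too low.

How do the two sides compare? The calculation gives a reaction energy of 37.2 kcal/mol. For the way back it gives a 58.4 kcal/mol reverse barrier above the product.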